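Take the step as drawn, `C[C:9](c1cccc(F)c1)=[CH2:1].C[C:8](=[O:6])[O:7][OH:2]>>C[C@:9]1(c2cccc(F)c2)[CH2:1][O:2]1.C[C:8]([OH:6])=[O:7]`, and begin with what sits on the reacting atoms. The alkene `[CH2:1]=[C:9](C)c1cccc(F)c1` has its double bond between C9 and C1; C9 bears a methyl group and an aryl ring with fluorine meta to the point of attachment, and C1 is a bare methylene end. The peracid `C[C:8](=[O:6])[O:7][OH:2]` has a peroxide link, O2-O7, with H2 on the outer oxygen O2, and O7 is tied to the carbonyl carbon C8, whose carbonyl oxygen is O6. As drawn, from left to right, this step is an epoxidation of an alkene by a peracid (the Prilezhaev reaction).

On the product side stand two molecules. The epoxide `C[C@:9]1(c2cccc(F)c2)[CH2:1][O:2]1` is a three-membered ring of two carbons and one oxygen, and the other molecule is acetic acid `C[C:8](=[O:7])[OH:6]`. Reading across the labels, O2 leaves the peracid and is bonded to both alkene carbons: C1-O2 and C9-O2 are the new bonds, and O2-O7 breaks. H2 changes partners as well: O2-H2 breaks and H2-O6 forms. C1-C9 drops to a single bond. On the acid side, C8-O6 drops to a single bond and O7-C8 rises to a double bond: O6 is now the hydroxyl oxygen of the acid, and O7 is its carbonyl oxygen. C9 is a stereocentre in the epoxide, and the drawing gives one of the two mirror forms.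

The two reaction energies told here are taken between the separate, relaxed molecules of the two sides, as the product side's energy less the reactant side's; the class is one in which two molecules become two others; energies, geometries and harmonic frequencies alike come from B3LYP-D3(BJ)/def2-SVP, gas phase. This step's reaction energy: -48.4 kcal/mol in electronic energy, -47.3 kcal/mol with zero-point energy; the correction is +1.1 kcal/mol. Zero-point energy is what vibrations hold even at absolute zero: the correction is the product side's zero-point energy less the reactant side's. Over 2,071 computed steps of every class in which two molecules become two others (up to 23 non-hydrogen atoms), the median of the corrections is +1.2 kcal/mol and four in five fall between -0.2 kcal/mol and +1.8 kcal/mol; a step of an unknown class can go by this: add 1.2 kcal/mol to its electronic reaction energy, give or take 1.4 kcal/mol. A step run backwards has the opposite correction, though, so that estimate holds only for steps like those counted. Within the class, over 503 counted steps, the correction has its median at +1.4 kcal/mol; +1.0 kcal/mol to +1.7 kcal/mol holds four of five; this step's own correction lies inside that range. The reaction energy with zero-point energy of a further step of this class is estimated by its electronic reaction energy plus 1.4 kcal/mol, the margin being 0.4 kcal/mol, as far as that range reaches from the median; the margins told here describe the correction's spread, not the reaction energy's accuracy. On this step the coarser rule gives -47.2 kcal/mol against -47.3 kcal/mol computed: 0.1 kcal/mol apart, inside the coarser rule's margin of 1.4 kcal/mol. The class's rule, worked likewise: -48.4 kcal/mol plus 1.4 kcal/mol gives -47.0 kcal/mol, 0.3 kcal/mol from the computed -47.3 kcal/mol, inside the class's margin of 0.4 kcal/mol; of the two the rule by the count of molecules lands nearer.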